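`N/N=[N:9]\[C-:2]=[NH2+:8].[CH4:6]`

The reacting carbon C2 of `N/N=[N:9]\[C-:2]=[NH2+:8]` stands between two nitrogens: N8, which carries two hydrogens and a formal positive charge, and N9, which opens a chain of three nitrogens ending in an amino group. C2 itself bears a formal negative charge and no hydrogen; it is joined to N8 by a double bond and to N9 by a single bond. N9 is in turn doubly bonded to the middle nitrogen of the chain, an atom without a label, as is the terminal amino nitrogen. The other reactant, `[CH4:6]`, is methane, whose carbon C6 bears four hydrogens, one of them named H6. The step as drawn is `N/N=[N:9]\[C-:2]=[NH2+:8].[CH4:6]>>N/N=[N:9]\[CH:2]([NH2:8])[CH3:6]`. A class means here the same pattern of bonds that form, break or change their order, between the same elements; its members are steps of two public data sets, computed anew. Two bonds form here and one breaks. C6-H6 breaks. C2-H6 forms, and C2-C6 forms, so both ends of the broken bond end up on the same carbon. Neither nitrogen next to C2 receives a hydrogen, and N8 still bears its two. C2-N8 drops to a single bond, and the two formal charges are gone from the drawing. At the saddle point C2, H6 and C6 form a ring of three atoms, and C2-N8 lies outside that ring, as does the bond from C2 to N9. The double bond between N9 and the middle nitrogen, and the terminal amino group, stand on both sides of the arrow. In the product `[CH3:6][CH:2]([NH2:8])/[N:9]=N\N`, C2 is a saturated carbon that now bears a hydrogen and a methyl group beside its two nitrogens. Geometries from B3LYP-D3(BJ)/def2-SVP; on them electronic energies in the gas phase, barriers from the separated molecules. The barrier of this step: 42.6 kcal/mol at B3LYP/def2-SVP; 38.8 kcal/mol at B3LYP-D3(BJ)/def2-SVP; the move, -3.8 kcal/mol. The class's own record, 48 steps computed alike: a median move of -4.5 kcal/mol, eight of ten from -6.2 kcal/mol to -3.6 kcal/mol: this step lies inside that span. In eight of ten or more of these steps the class's median, added to the barrier at B3LYP/def2-SVP, gave the barrier at B3LYP-D3(BJ)/def2-SVP to within 1.7 kcal/mol: on a next step of the class computed alike allow for that much. For this step the sum is 38.1 kcal/mol and the barrier at B3LYP-D3(BJ)/def2-SVP 38.8 kcal/mol: 0.7 kcal/mol apart, within the allowance; without the median added the miss is 3.8 kcal/mol; this step is itself among the 48 steps counted.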